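`N[O:8]/[CH:7]=[C:2](/N)[C:9](N)=O`

Four atoms, C2, C7, O8 and C9, make up the ring in which the bonds change at the saddle point of this step: `N[O:8]/[CH:7]=[C:2](/N)[C:9](N)=O>>N[O:8][C:9](N)=O.N[C:2]#[CH:7]`. The steps classed with this one are steps that start from one molecule, taken from a public data set and computed anew; they share one pattern of bonds with it: a carbon-oxygen bond forms, a carbon-carbon bond breaks, a carbon-oxygen bond breaks and a carbon-carbon double bond becomes a triple bond. The class takes in which changing bonds share an atom and leaves out all else in a structure; in size the members go up to 10 non-hydrogen atoms.

The reactant `N[O:8]/[CH:7]=[C:2](/N)[C:9](N)=O` is an open-chain alkene with C2-C7 as its double bond. C7 carries one hydrogen and an aminooxy group, attached through O8, whose other neighbour is the nitrogen of that group. C2 carries an amino group and C9. C9 is the carbon of a primary amide, with a carbonyl oxygen and an amino group of its own. As drawn, O8 and C9 stand cis across the double bond. The new bond in this step is C9-O8, between the oxygen of the aminooxy group and the amide carbon. C9-C2 breaks, which detaches the amide carbon from the alkene, and C7-O8 breaks, which detaches the oxygen from C7. C2-C7 becomes a triple bond. One molecule gives two: in `N[O:8][C:9](N)=O`, C9 now bears O8 in place of C2, and in `[CH:7]#[C:2]N`, the alkyne, C2 bears the amino group and C7 its hydrogen on either end of the triple bond.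

In this class one molecule passes through the saddle point; its barriers here are measured from the minimum at the reactant end of the path, at B3LYP-D3(BJ)/def2-SVP, gas phase, on that level's own geometries and harmonic frequencies. Vibrations keep half a quantum each even at absolute zero: the zero-point energy; its change on the way to the saddle point goes into the barrier. A correction of -4.0 kcal/mol leads from this step's barrier of 88.3 kcal/mol in electronic energy to 84.3 kcal/mol with zero-point energy. The class is counted over 78 steps: their median correction is -3.4 kcal/mol, and four in five of them fall between -4.2 kcal/mol and -2.4 kcal/mol; the step told here lies inside that range. A margin of 1.0 kcal/mol around the electronic barrier less 3.4 kcal/mol took in at least four in five of these steps: keep it for a further step. 88.3 kcal/mol less 3.4 kcal/mol leaves 84.9 kcal/mol; computed: 84.3 kcal/mol; the gap, 0.6 kcal/mol, lies inside the margin.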